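Which bonds have to be made and which have to be broken in `C[C@@H:8]1[O:2][CH:9]=[C:4]1c1ncco1>>C/[CH:8]=[C:4](/c1ncco1)[CH:9]=[O:2]`?

O2-C8 has to break, and no pair of atoms that is unbonded on the left ends up bonded on the right. What has to be made is double-bond character: O2-C9 rises to a double bond, C4-C8 rises to a double bond, and C9-C4 drops to a single bond. As drawn, from left to right, this step is a four-electron ring opening of a 2H-oxete.

The reactant is a four-membered ring of three carbons and one oxygen, with one double bond inside the ring. In it, O2 is bonded to C8 and C9, and the double bond joins C9 to C4. C9 carries one hydrogen. C4 carries an oxazole ring, joined through the carbon that stands between that ring's nitrogen and oxygen. C8 carries a methyl group and one hydrogen, and it is the stereocentre of the reactant as drawn.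

The product is an open-chain aldehyde, with C9 as the carbonyl carbon and O2 as its oxygen. The aldehyde carbon is attached to C4, one end of a carbon-carbon double bond, and C4 also bears the oxazole ring. The other end, C8, bears the methyl group and one hydrogen, and the methyl group stands cis to C9 as drawn.

Reaction energies are differences between the reactant and the product, each at its lowest located minimum; the geometries come from B3LYP-D3(BJ)/def2-SVP and stay the same at both levels; all energies are electronic energies in the gas phase. From B3LYP-D3(BJ)/def2-SVP to ωB97M-V/def2-TZVP this step's reaction energy goes from -23.2 kcal/mol to -19.5 kcal/mol: the reaction energy shifts by +3.7 kcal/mol. In this class, with 319 steps counted, the median shift is +4.3 kcal/mol, with eight of ten between +2.6 kcal/mol and +5.8 kcal/mol; this step, one of those counted, lies inside that span. As to a further step of the class, add 4.3 kcal/mol to its reaction energy at B3LYP-D3(BJ)/def2-SVP to estimate the one at ωB97M-V/def2-TZVP, give or take 1.7 kcal/mol, that span's farthest reach from its median; the margin is on the shift between the two levels alone, not on how accurate either level is. This step by the rule: -23.2 kcal/mol plus 4.3 kcal/mol comes to -18.9 kcal/mol; the calculation at ωB97M-V/def2-TZVP has -19.5 kcal/mol; the difference, 0.6 kcal/mol, is inside the margin.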